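Five atoms make the ring in which the bonds change, and the drawing of the step holds all of them: `[CH:1]#[N+:7][NH-:4].CN(C)[C:2]#[N:3]>>CN(C)[c:2]1[nH:4][n:7][cH:1][n:3]1`. Read it as any scheme in a notebook. The left-hand partner supplies the chain C1, N7, N4, with a hydrogen on C1 and another on N4. The right-hand partner supplies C2 and N3, the carbon and nitrogen of the cyano group, with the dimethylamino group on C2. Two bonds form: C1-N3 and N4-C2. The atoms of the new ring run C2, N4, N7, C1, N3 and back to C2. C1-N7 and N3-C2 are drawn as triple bonds on the left, and both stand inside that ring on the right. The hydrogen stays on N4, and the dimethylamino group stays on C2.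

As drawn, from left to right, this step is a 1,3-dipolar cycloaddition of a nitrile imine to a nitrile.

Anyone planning this step wants two things from a calculation. How high is the barrier to making this ring? And how far does that figure move when the structures stay put and the way of scoring them changes, or when a solvent is placed around them?

A figure needs its terms stated. What follows is electronic energy at ωB97M-V/def2-TZVP on geometries from B3LYP-D3(BJ)/def2-SVP in the gas phase wherever nothing else is named, with each barrier counted from the separated molecules. For this ring closure the calculation gives a barrier in electronic energy above the separated molecules at ωB97M-V/def2-TZVP//B3LYP-D3(BJ)/def2-SVP in the gas phase that comes to 5.9 kcal/mol.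

That is one figure for one saddle point. Now hold the atoms where they are and change the scoring alone. With the saddle point and the minima on both sides kept as optimised at B3LYP-D3(BJ)/def2-SVP, the barrier in electronic energy above the separated molecules in the gas phase comes to 3.5 kcal/mol at B3LYP-D3(BJ)/def2-SVP, 6.1 kcal/mol at B3LYP-D3(BJ)/def2-TZVP, 3.2 kcal/mol at PBE0-D3(BJ)/def2-SVP, 8.0 kcal/mol at ωB97X-D/def2-TZVP and 5.9 kcal/mol at ωB97M-V/def2-TZVP.

The method that produced the geometry serves as the yardstick, and each of the others can be read against it. Swapping the basis set alone, in electronic energy in the gas phase, the change from B3LYP-D3(BJ)/def2-SVP to B3LYP-D3(BJ)/def2-TZVP//B3LYP-D3(BJ)/def2-SVP raises the barrier, counted from the separated molecules, by 2.6 kcal/mol. Swapping the functional on the same basis set, in electronic energy in the gas phase, the change from B3LYP-D3(BJ)/def2-SVP to PBE0-D3(BJ)/def2-SVP//B3LYP-D3(BJ)/def2-SVP moves the barrier, counted from the separated molecules, by 0.3 kcal/mol, which counts as about the same. Swapping both at once, in electronic energy in the gas phase, the change from B3LYP-D3(BJ)/def2-SVP to ωB97X-D/def2-TZVP//B3LYP-D3(BJ)/def2-SVP raises the barrier, counted from the separated molecules, by 4.5 kcal/mol.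

Last come the surroundings: two solvents, each treated by two continuum models. With the first solvent, going from the gas phase to a conductor-like polarizable continuum model of acetonitrile at B3LYP-D3(BJ)/def2-SVP, in electronic energy, raises the barrier, counted from the separated molecules, by 6.2 kcal/mol, and going from the gas phase to the SMD (solvation model based on density) continuum model of acetonitrile at B3LYP-D3(BJ)/def2-SVP, in electronic energy, raises the barrier, counted from the separated molecules, by 4.9 kcal/mol. With the second, going from the gas phase to a conductor-like polarizable continuum model of toluene at B3LYP-D3(BJ)/def2-SVP, in electronic energy, raises the barrier, counted from the separated molecules, by 3.4 kcal/mol, and going from the gas phase to the SMD (solvation model based on density) continuum model of toluene at B3LYP-D3(BJ)/def2-SVP, in electronic energy, raises the barrier, counted from the separated molecules, by 2.0 kcal/mol.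

And where does the step lead once the ring is closed? The step shows a reaction energy in electronic energy between the minima at the two ends of the path at B3LYP-D3(BJ)/def2-SVP in the gas phase that comes to -76.5 kcal/mol. It has a reaction energy in electronic energy between the minima at the two ends of the path at ωB97M-V/def2-TZVP//B3LYP-D3(BJ)/def2-SVP in the gas phase that comes to -80.9 kcal/mol.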